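What has to be made and broken in `C[c:4]1[n:3][n:5](-c2ccccc2)[c:2](=O)[o:8]1>>C[C:4]#[N+:3][N-:5]c1ccccc1.O=[C:2]=[O:8]`?

Two bonds break, C4-O8 and N5-C2. No new bond appears between atoms that stood apart on the reactant side.

As drawn, from left to right, this step is a loss of carbon dioxide from a 1,3,4-oxadiazol-2(3H)-one to a nitrile imine.

The reactant is one neutral molecule built on a five-membered ring of two carbons, two nitrogens and one oxygen. Going round it, C4 is bonded to N3, N3 to N5, N5 to C2, C2 to O8, and O8 back to C4. C4 carries a methyl group, N5 carries a phenyl group, and C2 carries a carbonyl oxygen outside the ring. N3 and O8 are the ring atoms with no substituent.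

The product side has two separate molecules. One is an open chain running from the methyl group through C4, N3 and N5 to the phenyl group. In that chain C4 has two neighbours, N3 and the methyl carbon, and N5 has two, N3 and a phenyl carbon. It bears a formal positive charge on N3 and a formal negative charge on N5. C4-N3 is drawn there as a triple bond. The other product is carbon dioxide, in which C2 holds O8 and the carbonyl oxygen. C2-O8 rises to a double bond.

A reaction energy is the difference between the separate, relaxed molecules of the two sides; the two levels differ in how the energy is computed, not in the structures: the geometries are those of B3LYP-D3(BJ)/def2-SVP; electronic energies in the gas phase are used throughout.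

This step's reaction energy is 46.6 kcal/mol at M06-2X/def2-TZVP and 49.4 kcal/mol at ωB97M-V/def2-TZVP: the reaction energy shifts by +2.8 kcal/mol.

Among the 111 steps counted for this class, shifts run from +1.6 kcal/mol to +3.8 kcal/mol in eight cases of ten, with a median of +2.5 kcal/mol; among those counted, this step lies inside that span.

Given a further step of the class, its reaction energy at M06-2X/def2-TZVP plus 2.5 kcal/mol stands for the one at ωB97M-V/def2-TZVP, allowing 1.3 kcal/mol, as far as that span reaches from the median; such a margin covers the move from one level to the other and says nothing of the error left at the second.

Applied to this step, the rule turns 46.6 kcal/mol into 49.1 kcal/mol (plus 2.5 kcal/mol); the calculation at ωB97M-V/def2-TZVP has 49.4 kcal/mol, 0.3 kcal/mol away, inside the margin.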